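Trust no arrow until the bonds are counted. The bonds to be made and broken come first, and they are read off `Brc1ccc([C:7](=[CH2:6])[N-:9][N+:3]#[C:2]c2ccccc2)cc1>>Brc1ccc([C:7]2=[N:9][N:3]=[C:2](c3ccccc3)[CH2:6]2)cc1`. C2-C6 forms, and it is the one new bond drawn; no bond is drawn as broken outright. C7-C6 drops to a single bond. N9-C7 rises to a double bond. C2-N3 is drawn triple on the left and double on the right. The nitrogen-nitrogen bond is drawn single on both sides, and it gets no further word here.

Now check the atoms, one at a time. C6 is the methylene end, doubly bonded to C7 on the left; on the right it is singly bonded to both C7 and C2. C7 carries the bromophenyl ring, and C2 carries the phenyl ring. N9 bears the formal negative charge and N3 the formal positive charge; on the right both atoms are neutral as drawn. The chain C6, C7, N9, N3, C2 has two free ends, C6 and C2, so a ring closes when they meet. The product holds a five-membered ring.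

The step drawn here, read from left to right, is a 1,5-electrocyclisation of an N-vinyl nitrile imine.

Two conventions need stating. The bond orders are of Wiberg's kind, in the IAO basis. What follows is electronic energy at B3LYP-D3(BJ)/def2-SVP in the gas phase wherever nothing else is named, with each barrier counted from the minimum at the reactant end of the path.

The atoms to press on are C2 and C6. Where do they stand near the start of the stretch in which the bonds change, and at what energy? At 4% of the stretch of the path in which the bonds change the electronic energy at B3LYP-D3(BJ)/def2-SVP in the gas phase is 12.5 kcal/mol above the minimum at the reactant end of the path, with C2-C6 at 2.70 Å (bond order 0.12).

That is one point, and a sceptic wants the saddle itself. Where does the transition state lie? The transition state comes at 31% of the stretch of the path in which the bonds change. How high does it stand? The calculation gives a barrier in electronic energy above the minimum at the reactant end of the path at B3LYP-D3(BJ)/def2-SVP in the gas phase that comes to 16.1 kcal/mol. Beside it stands a barrier in electronic energy above the minimum at the reactant end of the path at ωB97M-V/def2-TZVP//B3LYP-D3(BJ)/def2-SVP in the gas phase that comes to 12.9 kcal/mol.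

How far has the bond change come at that saddle? Judged by how far the bond change has come at the transition state, 26% (under 40% early, over 60% late), the transition state is early; the per cent of the stretch says where it lies on the way, which is another measure. Along the path the bonds change in one stage.

C2-C6 is still the bond to question. At what point of the stretch does it pass the middle of its change? C2-C6 reaches half of its change at 48% of the stretch of the path in which the bonds change.

And further on, what length and what bond order does C2-C6 show, and at what energy? At 75% of the stretch of the path in which the bonds change the electronic energy at B3LYP-D3(BJ)/def2-SVP in the gas phase is 4.5 kcal/mol below the minimum at the reactant end of the path, with C2-C6 at 1.93 Å (bond order 0.82).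

At 75% of that stretch the path is not yet at its end: the energy there lies 37.6 kcal/mol above the minimum at the product end of the path. The calculation finds a reaction energy of -42.1 kcal/mol in electronic energy between the minima at the two ends of the path at B3LYP-D3(BJ)/def2-SVP in the gas phase. This step's reaction energy is better taken from ωB97M-V/def2-TZVP, which on the same geometries gives -52.3 kcal/mol.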